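`[RhH2+:8]<-1<-2(<-[OH:3]C)(<-[CH2:6]=[CH:1]1CC([C@@H]1[C@]3([C@H](CC(=O)C3=C)CC1)O)=[O:4])<-[P:5](C)(CCC[P:7]2(C)C)C`

The bonds that change lie between the rhodium centre Rh8 and the terminal alkene C1-C6, which one methylene group links to the ketone carbon bearing O4: `[RhH2+:8]<-1<-2(<-[OH:3]C)(<-[CH2:6]=[CH:1]1CC([C@@H]1[C@]3([C@H](CC(=O)C3=C)CC1)O)=[O:4])<-[P:5](C)(CCC[P:7]2(C)C)C>>[RhH+:8]<-1(<-[P:5](C)(CCC[P:7]1(C)C)C)([C@H:1](CC(=[O:4])[C@@H]1[C@]2(O)C(C(C[C@@H]2CC1)=O)=C)[CH3:6])<-[OH:3]C`. C6-H8 forms while Rh8-H8 and Rh8-C6 turn into an agostic contact. The source of energies and geometries is a neural network potential named OrbMol v2. In the starting complex Rh8 carries bis(dimethylphosphino)propane and methanol, and the complex holds a single positive charge overall, and the counterion was left out. The step is an insertion of an alkene into one rhodium-hydrogen bond of a cationic dihydride. At the start the alkene is already lined up with the bond from Rh8 to H8. At the end H8 and C6 are held by Rh8 in an agostic contact that is not drawn.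

The forecast was made with the drawing, the type of step and a note on the start in view, and with no number. It took Rh8 for a cationic trivalent centre with hydrides, an electron-rich chelating diphosphine and a weakly held methanol, and it reasoned that the aligned alkene needed little reorganisation. The positive charge made the alkene a good acceptor of hydride-like transfer, it judged, while donation from the phosphines and the other hydride weakened the bond to H8. It placed the former H8 on the unhindered terminal carbon C6 and the metal on C1, a secondary alkyl that cost a little strain against the methyl groups on phosphorus. The polycyclic tail was thought to sit away from the metal, and any help from O4 was thought to come after the saddle point. Back-donation to the alkene seemed weak at such a centre, leaving the bound alkene without much stabilisation. It therefore looked for an easy insertion through an early-to-middle cyclic saddle point, with H8 still near the metal and its bond to the metal stretched only a little.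

OrbMol v2 aims to copy ωB97M-V/def2-TZVPD; a small network taught at that level on similar steps corrected the electronic energies. Zero-point energy is not part of the electronic energies, and a hydrogen moves in this step. Gas-phase electronic energy is meant, counted from the starting form. The step crosses a saddle point 4.0 kcal/mol above the start and requires 5.0 kcal/mol for the reverse step. A single initial conformer lies behind the barrier. The guess for the barrier, 8.0 kcal/mol, came out 4.0 kcal/mol too high. Counted from the start, the final form is 1.0 kcal/mol lower.

The migrating hydrogen comes first. At the saddle point Rh8-H8 stands at 1.62 Å; it is 1.57 Å in the first minimum and 1.85 Å in the second minimum, and the guess of 1.65 Å for Rh8-H8 at the saddle point turned out 0.03 Å too long. In the second minimum C6-H8 reads 1.19 Å, and the saddle-point length of C6-H8 is left out, as the method fixes it less well. In the first minimum Rh8-C6 is 2.27 Å, at the transition state 2.24 Å, in the second minimum 2.32 Å. Rh8-C1 is 2.16 Å at the saddle and 2.07 Å in the second minimum. In the first minimum C1-C6 is 1.38 Å, at the transition state 1.42 Å, in the second minimum 1.50 Å. In the first minimum the angle C1-Rh8-H8 is about 100°, at the transition state about 80°, in the second minimum 70°. At the transition state Rh8-P7 measures 2.31 Å; it is 2.36 Å in the first minimum and 2.22 Å in the second minimum, and in the first minimum Rh8-P5 is 2.26 Å, at the transition state 2.30 Å, in the second minimum 2.35 Å. The contact H3···O4 keeps the value 1.7 Å from start to end. Forms with the ligands rearranged were not computed. Only this step of the cycle was computed.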